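Groups at the reacting atoms, as drawn: `C[C:9](=[C:3]=[O:8])[CH2:5]O.O=[C:4]=[NH:1]>>C/[C:9]([C:3](=[O:8])[C:4](=O)[NH2:1])=[CH:5]\O`. A methyl group sits on C9, and a hydroxyl group sits on C5, next to the reacting atoms. The class of this step gathers steps that start from two molecules, drawn from a public data set and recomputed at one level, in each of which, as here, a carbon-carbon bond forms, a hydrogen-nitrogen bond forms, a carbon-hydrogen bond breaks, a carbon-carbon single bond becomes a double bond, a carbon-carbon double bond becomes a single bond and a carbon-nitrogen double bond becomes a single bond. In the steps of one class the same bonds change and the same ones share an atom; the members have at most 10 non-hydrogen atoms.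

One molecule is a ketene: C9 is doubly bonded to C3, and C3 is doubly bonded to O8. C5 hangs on C9 as a methylene carbon, holding H5 and one further hydrogen. The partner is isocyanic acid, where C4 is doubly bonded to its own oxygen and to N1, and N1 bears one hydrogen. Two bonds form and one breaks. C3-C4 is the new carbon-carbon bond, joining the ketene carbon C3 to the carbon of the partner. C5-H5 breaks and N1-H5 forms, in the same step. C3-C9 drops to a single bond, C9-C5 rises to a double bond, and C4-N1 drops to a single bond. At the saddle point, six of the seven named atoms form a ring, and the other labelled atom lies outside it. New in the product `C/[C:9](=[CH:5]\O)[C:3](=[O:8])[C:4]([NH2:1])=O` is the double bond between C9 and C5, with C5 now bearing one hydrogen beside its hydroxyl group. C3 is now a ketone carbon between C9 and C4, C4 is an amide carbon, and N1 bears two hydrogens.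

Measured from the separated molecules, the two barriers share one level, B3LYP-D3(BJ)/def2-SVP, which also gave geometries and harmonic frequencies; each gas counts as ideal, 1 atm, 298.15 K; in this class two molecules meet at the saddle point. To reach a free energy of activation the electronic barrier is corrected for zero-point energy, for thermal enthalpy and, through minus the temperature times its change, for entropy. +10.0 kcal/mol: that is the correction of this step, whose barrier is 43.5 kcal/mol in electronic energy and 53.5 kcal/mol in free energy. The entropy term alone comes to +12.4 kcal/mol: at the saddle point two molecules move as one unit, and free motion has turned into vibration. Four in five of 34 counted steps of the class show a correction from +10.7 kcal/mol to +12.2 kcal/mol, median +11.7 kcal/mol; this step's correction lies under that range. With 11.7 kcal/mol added, the electronic barrier met the barrier in free energy within 1.0 kcal/mol in at least four of five counted steps; the same serves for a further step of the class. This step's own sum, 55.2 kcal/mol, misses the computed 53.5 kcal/mol by 1.7 kcal/mol: outside the margin.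

How often such an estimate holds was counted on some computed cases of the class; for further cases it may hold less often.

On the same geometries the more reliable ωB97M-V/def2-TZVP gives this step an electronic barrier of 53.9 kcal/mol.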